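`COC(=O)C[N+:4]([B-:7](Cl)(Cl)[CH2:9][CH:6]=[CH2:1])=[CH2:5]>>COC(=O)C[N:4]([B:7](Cl)Cl)[CH2:5][CH2:1][CH:6]=[CH2:9]`

`CC(C)(C)[N+:4]([B-:7](Cl)(Cl)[CH2:9][CH:6]=[CH2:1])=[CH2:5]>>CC(C)(C)[N:4]([B:7](Cl)Cl)[CH2:5][CH2:1][CH:6]=[CH2:9]`

Each of the two reactions drawn here, read from left to right, is a transfer of the allyl group from boron to the imine carbon within the adduct of an allylborane with an imine, over a ring of six, giving an aminoborane.

Both reactions start from the same core. B7 bears two chlorine atoms and an allyl chain, bonded through its methylene end C9 and running on to C6 and the terminal carbon C1, which is doubly bonded to C6. B7 is also bonded to N4, and N4 is doubly bonded to the methylene carbon C5; the drawing puts a formal negative charge on B7 and a formal positive charge on N4. The six ring atoms are C1, C5, N4, B7, C9 and C6. In both reactions C1-C5 forms and C9-B7 breaks; in the same step C6-C9 rises to a double bond, while C1-C6 and N4-C5 each drop to a single bond. The one group changed is the third substituent on N4: a methylene carbon bearing a methyl ester in the (methoxycarbonyl)methyl member, a carbon bearing three methyl groups in the tert-butyl member. N4 has the same three neighbours on both sides of the arrow, and two of them, C5 and B7, each hold one end of a bond that forms or breaks. Each product is neutral at every atom: N4 carries the changed group, the dichloroboryl unit on B7 and a chain running C5, C1, C6, C9, which ends in a terminal double bond.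

The zero of both barriers is the reactant at its lowest located minimum; the barriers are given at B3LYP-D3(BJ)/def2-SVP, in the gas phase, all of them; both kinds of energy rest on the geometries computed at B3LYP-D3(BJ)/def2-SVP, and the harmonic frequencies are computed there too; two barriers that lie 1.0 kcal/mol or less apart count as too close to call; a free energy here means 298.15 K and an ideal gas at 1 atm for every molecule.

For the (methoxycarbonyl)methyl member the barrier in electronic energy is 3.5 kcal/mol, for the tert-butyl member it is 7.9 kcal/mol: the (methoxycarbonyl)methyl member has the lower barrier, by 4.4 kcal/mol.

The barriers in free energy are 5.1 kcal/mol for the (methoxycarbonyl)methyl member and 9.7 kcal/mol for the tert-butyl member: the (methoxycarbonyl)methyl member has the lower barrier, by 4.6 kcal/mol.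

Going from electronic energy to free energy, the barrier of the (methoxycarbonyl)methyl member moves by +1.6 kcal/mol, that of the tert-butyl member by +1.8 kcal/mol; the gap, the tert-butyl member's barrier less the (methoxycarbonyl)methyl member's, goes from +4.4 kcal/mol to +4.6 kcal/mol: a move of 0.2 kcal/mol.

Across 182 counted pairs of 134 reactions in this class, barriers move by 1.6 kcal/mol in the median, gaps by 0.3 kcal/mol, each taken without its sign; in eight of ten pairs the gap moves by 0.6 kcal/mol at most; 117 of the pairs have a gap that is called in electronic energy: in free energy the order is kept in 106 of these, turned round in none and too close to call in 11; the class's count takes in this pair too.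

When a further pair of the class is taken up, take the gap in electronic energy as the estimate of the gap in free energy, usually to within 0.6 kcal/mol; against a gap's 0.3 kcal/mol, a barrier's own median move is 1.6 kcal/mol: twice as much or more; none of these numbers says how accurate the harmonic treatment is.

For this pair the gap's move is 0.2 kcal/mol: within the 0.6 kcal/mol that covers eight cases of ten; the (methoxycarbonyl)methyl member has the lower barrier in electronic energy and in free energy alike: the order holds.

How often such an estimate holds was counted on some computed cases of the class; for further cases it may hold less often.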